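Bonds to make and break in `CC[C:4](=O)[N:9](C)/[CH:6]=[N:2]/C1OCCO1>>CC[C:4](=O)[N:2](C1OCCO1)/[CH:6]=[N:9]/C`: C4-N2 forms and C4-N9 breaks. As drawn, from left to right, this step is a 1,3-shift of an acyl group between the two nitrogens of an amidine.

Note to self, start with who sits where in the reactant. C4 is the carbonyl carbon of a propanoyl group: it carries the carbonyl oxygen and an ethyl group, and its remaining bond goes to N9. N9 has three neighbours: C4, a methyl group and C6. C6 bears one hydrogen and joins N9 to N2, with a double bond on the N2 side. N2 has two neighbours, C6 and a ring carbon. That ring carbon carries one hydrogen and stands between the two oxygens of a five-membered ring, whose other two members are methylene carbons. Read as a chain, the reacting atoms run N9, C6, N2, and the acyl carbon C4 hangs on the N9 end.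

In the product, C4 is bonded to N2, which now bears C4, C6 and the ring carbon. N9-C6 rises to a double bond, C6-N2 drops to a single bond, and N9 now bears C6 and the methyl group.

In the steps of this class one molecule passes through the saddle point; either barrier is a height above the reactant at its lowest located minimum; energies, harmonic frequencies and geometries are from B3LYP-D3(BJ)/def2-SVP, the gas ideal, 1 atm, 298.15 K. To reach a free energy of activation the electronic barrier is corrected for zero-point energy, for thermal enthalpy and, through minus the temperature times its change, for entropy. This step shows 37.1 kcal/mol as electronic barrier and 36.3 kcal/mol in free energy, hence a correction of -0.8 kcal/mol. 86 of this class's steps give a median correction of -1.4 kcal/mol; their middle four fifths span -2.3 kcal/mol to -0.7 kcal/mol; the step told here lies inside that range. An estimate for a further step of the class: its electronic barrier with 1.4 kcal/mol taken off, give or take 0.9 kcal/mol; at least four counted steps in five bear that out. Tried on this step: 37.1 kcal/mol with 1.4 kcal/mol taken off comes to 35.7 kcal/mol; the calculation gives 36.3 kcal/mol: 0.6 kcal/mol off, inside the margin.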